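At the reactant end of the path, before any bond has started to change, there is one molecule, and it is a ring. The reaction as drawn is `CC(C)C[C:9]1=[CH:1][CH2:6][C:3](=O)[O:4][C@H:7]1C>>CC(C)C/[C:9]([CH:1]=[CH2:6])=[CH:7]\C.O=[C:3]=[O:4]`. The step drawn here, read from left to right, is a retro-hetero-Diels-Alder loss of carbon dioxide from a 3,6-dihydro-2-pyranone to a diene.

The reactant `CC(C)C[C:9]1=[CH:1][CH2:6][C:3](=O)[O:4][C@H:7]1C` is a six-membered ring of five carbons and one oxygen; going round it, the atoms are C9, C1, C6, C3, O4 and C7, and C7 is joined back to C9. C9 and C1 share the ring's carbon-carbon double bond. C6 is a methylene group between C1 and C3. C3 is the carbonyl carbon: it bears an oxygen outside the ring through a double bond, and it is joined to the ring oxygen O4 through a single bond. O4 is also joined to C7.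

The groups on these atoms are few. C9 bears an isobutyl group, attached through its methylene carbon. C7 bears a methyl group and one hydrogen, and it is the stereocentre of the molecule. C1 bears one hydrogen and C6 bears two. The two substituted ring atoms, C9 and C7, are neighbours, and C7 is the carbon attached to the ring oxygen.

Two bonds break: C6-C3 and C7-O4. These two ring bonds are the ones that hold C3 and O4 to the four ring carbons, and the pair departs with the carbonyl oxygen as carbon dioxide, `O=[C:3]=[O:4]`. O4-C3 rises to a double bond, and the carbon of the departing molecule then has two double bonds to oxygen. Among the four carbons that stay behind, C1-C9 drops to a single bond, C6-C1 rises to a double bond, and C9-C7 rises to a double bond. All six of these changes belong to the same step. The product `[CH2:6]=[CH:1]/[C:9](=[CH:7]/C)CC(C)C` is an open-chain diene with the carbon sequence C6, C1, C9, C7: C6 is its methylene end, C9 keeps the isobutyl group, and C7 keeps the methyl group and its hydrogen as an alkene carbon.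

Counted from the minimum at the reactant end of the path, the energies are electronic, at B3LYP-D3(BJ)/def2-SVP in the gas phase; how far a bond has come is measured by the share made of its change in Wiberg bond order from end to end of the path. The step has a barrier of 32.9 kcal/mol and a reaction energy of -1.0 kcal/mol. The saddle point in numbers: C6-C3 1.73 Å (bond order 0.65) and C7-O4 2.23 Å (bond order 0.25). The 396 steps of its class, computed alike, have a median of 53% for how far the two breaking bonds have come at the saddle point, and eight of ten lie between 51% and 56%; here it is 52% on the mean: this step lies at the lower edge of that span. Up to a reaction energy of -0.4 kcal/mol, their median, these steps make up the half with the lower reaction energies, with saddle points at a median of 53%; the other half at 54%: in this class the two halves do not part clearly; this step is of the half with the lower reaction energies. Beside two other classes computed alike, from the most downhill on, each with its median reaction energy and the median of how far the bonds have come at its saddle points: 114 steps of the kind a 1,3-dipolar cycloaddition of a nitrile oxide to an alkyne: -76.2 kcal/mol, 18%; 163 steps of the kind a hetero-Diels-Alder reaction of a heterodiene with an alkene: -29.0 kcal/mol, 35%; this step's own class, 396 steps: -0.4 kcal/mol, 53%. In 0 of every 100 steps of this step's class the bond that stands in C6-C3's place is further along at the saddle point than the one in C7-O4's, in 100 the other way round; in 0 the two are level or no call can be made; in this step C7-O4 is the further along.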